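`CC[C:2](C)=[N+:9]=[N-:1].CS[C:8]#[CH:5]`

Both reactions start from the same diazo compound, `CC[C:2](C)=[N+:9]=[N-:1]`. Its carbon C2 bears a methyl and an ethyl group, and the chain runs on through N9 to the terminal nitrogen N1. The partner in each case is a terminal alkyne with a hydrogen on C5. On C8 it carries the methylthio group in `[CH:5]#[C:8]SC` and the methyl group in `[CH:5]#[C:8]C`. That group is the one change, and C8 gains a bond. C2-C8 forms and N1-C5 forms, closing a five-membered ring in the product, `CC[C@@:2]1(C)[N:9]=[N:1][CH:5]=[C:8]1SC` for the methylthio member. C8-C5, a triple bond as drawn, appears as a double bond in the ring, and C2-N9 drops to a single bond.

The forecaster reasoned that the diazo carbon C2 would act as the nucleophilic end and attack C8. It expected the methyl group on C8 to do nothing to lower the acceptor orbital that the dipole needs. The forecaster argued that sulfur would mix with the alkyne pi system and lower that orbital. It also expected sulfur to accommodate charge on the developing ring. The forecaster judged that this electronic effect should outweigh a slight penalty from the size of the group. It concluded that the methylthio member should have the lower barrier, and it guessed a size for the gap.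

The level is ωB97M-V/def2-TZVP//B3LYP-D3(BJ)/def2-SVP in the gas phase and the energies are given in electronic energy, unless something else is named; a barrier is counted from the separated molecules. The blind forecast that the methylthio member would have the lower barrier holds: the barrier in electronic energy above the separated molecules at ωB97M-V/def2-TZVP//B3LYP-D3(BJ)/def2-SVP in the gas phase for the methyl member, 15.0 kcal/mol, is higher than that for the methylthio member, 9.2 kcal/mol. As to the size of the gap, the blind forecast of 1.5 kcal/mol for the gap by which the methylthio member would lie below the other, both barriers taken in electronic energy above the separated molecules at ωB97M-V/def2-TZVP//B3LYP-D3(BJ)/def2-SVP in the gas phase, came out 4.3 kcal/mol too small. From one member to the other, the barrier in electronic energy above the separated molecules at ωB97M-V/def2-TZVP//B3LYP-D3(BJ)/def2-SVP in the gas phase of the methylthio member lies 5.8 kcal/mol below that of the methyl member.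

The two saddle points can now be compared bond by bond. By bond order is meant the Wiberg bond order in the IAO basis, by charge the IAO charge, at B3LYP-D3(BJ)/def2-SVP. The varied group stands on C8. The bond to examine next is C2-C8, the one that atom gains. C2-C8 at the transition state of the methyl member, 2.31 Å, is shorter than that bond at the transition state of the methylthio member, 2.35 Å. The other new bond is N1-C5, at the C5 end of the alkyne. The two members are about the same in the N1-C5 distance, the charge on C2, the charge on N1 and the charge on C5, all at the transition state. That leaves C8, the atom bearing the varied group. The charge on C8 at the transition state of the methyl member, -0.07 e, is more positive than that at the transition state of the methylthio member, -0.24 e. On the balance between the two new bonds, C2-C8 and N1-C5 are about equally far along at the transition state of the methylthio member. Along the path, the transition state is early in both members. At the end of the step, the reaction energy in electronic energy between the separate, relaxed molecules of the two sides at ωB97M-V/def2-TZVP//B3LYP-D3(BJ)/def2-SVP in the gas phase for the methyl member, -59.8 kcal/mol, is higher than that for the methylthio member, -64.3 kcal/mol. Finally, for the two barriers once again, the barrier in electronic energy above the separated molecules at B3LYP-D3(BJ)/def2-SVP in the gas phase for the methylthio member, 5.7 kcal/mol, is lower than that for the methyl member, 12.0 kcal/mol.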